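Bonds to make and break, by label, in `N#C[C@@H:8]1[CH:6]=[C:4](C(F)(F)F)[O:1]1>>N#C/[CH:8]=[CH:6]/[C:4](C(F)(F)F)=[O:1]`: O1-C8 breaks, and no new bond joins two atoms that were apart. The step drawn here, read from left to right, is a four-electron ring opening of a 2H-oxete. The reactant is a four-membered ring: O1 bonded to C4 and C8, C4 double-bonded to C6, C6 bonded to C8. C4 carries the trifluoromethyl group and no hydrogen. C6 carries one hydrogen. C8 is the saturated ring carbon, with the cyano group and one hydrogen on it, and it is a stereocentre as drawn. The product is an open chain running O1, C4, C6, C8, a ketone with the trifluoromethyl group on its carbonyl carbon C4. O1-C4 rises to a double bond. C4-C6 drops to a single bond. C6-C8 rises to a double bond, and across it the cyano group on C8 and the carbonyl carbon on C6 are trans as drawn. C8 is now an alkene carbon and no stereocentre. Every structure stays as optimised in the gas phase; a solvent model changes the energy alone; all barriers rest on electronic energies from B3LYP-D3(BJ)/def2-SVP; as its zero a barrier has the reactant at its lowest located minimum. In a conductor-like polarizable continuum model of acetonitrile this step's barrier is 22.3 kcal/mol; in the SMD (solvation model based on density) continuum model of acetonitrile it is 22.4 kcal/mol: a change of +0.1 kcal/mol. Across the 318 steps counted in this class, the shift of the barrier has +0.3 kcal/mol as its median and +0.1 kcal/mol to +0.5 kcal/mol as the span of eight in ten; this step belongs to those counted and lies at the lower edge of that span. If a further step of this class is in question, the estimate of the barrier in the SMD model of acetonitrile is the value in the conductor-like model of acetonitrile plus 0.3 kcal/mol, plus or minus 0.2 kcal/mol (so far does the span reach from its median); the margin takes up the spread of the shift: how near a continuum model comes to a real solvent is another matter; at 0.2 kcal/mol the margin is over half of the median's 0.3 kcal/mol: the rule says which way the barrier shifts rather than how far. With this step's own numbers the rule reads 22.3 kcal/mol plus 0.3 kcal/mol, or 22.6 kcal/mol; the barrier computed in the SMD model of acetonitrile is 22.4 kcal/mol, so that 0.2 kcal/mol lies between the two, inside the margin; with nothing added the gap would be 0.1 kcal/mol: on this step the rule does worse than leaving the barrier as it is.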